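In `COCc1ccc([C:5]#[N+:1][S-:6])cc1`, C5 carries a benzene ring with a methoxymethyl group at the para position, and C5 is triply bonded to N1. N1 bears a formal positive charge and links C5 to S6, which bears a formal negative charge. The other molecule, `Cl[C:8]#[CH:7]`, is an alkyne in which C8 carries a chlorine atom and C7 a hydrogen atom. The whole change as drawn is `COCc1ccc([C:5]#[N+:1][S-:6])cc1.Cl[C:8]#[CH:7]>>COCc1ccc(-[c:5]2[n:1][s:6][cH:7][c:8]2Cl)cc1`. As drawn, from left to right, this step is a 1,3-dipolar cycloaddition of a nitrile sulfide to an alkyne. Two bonds form, C5-C8 and S6-C7, so the chain of C5, N1 and S6 and the pair C7 and C8 close a five-membered ring. In that ring of `COCc1ccc(-[c:5]2[n:1][s:6][cH:7][c:8]2Cl)cc1`, the aryl group stands on C5, the chlorine on the neighbouring C8, and the hydrogen on C7 beside S6. How high is the saddle point on the way to this ring, and how far does that number differ from one level to the next?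

The saddle point and the minima on both sides were optimised at B3LYP-D3(BJ)/def2-SVP in gas phase, and every other level here is a single point on those geometries. What follows is electronic energy at B3LYP-D3(BJ)/def2-SVP in the gas phase wherever nothing else is named, with each barrier counted from the separated molecules. What does each single point do to the barrier, taken one level after another? The first keeps the functional of the optimisation and changes the basis set. In electronic energy in the gas phase, the change from B3LYP-D3(BJ)/def2-SVP to B3LYP-D3(BJ)/6-31G(d)//B3LYP-D3(BJ)/def2-SVP moves the barrier, counted from the separated molecules, by 0.2 kcal/mol, which counts as about the same. The next two levels share a different functional and differ in basis set. In electronic energy in the gas phase, the change from B3LYP-D3(BJ)/def2-SVP to M06-2X/6-311+G(d,p)//B3LYP-D3(BJ)/def2-SVP raises the barrier, counted from the separated molecules, by 4.4 kcal/mol. In electronic energy in the gas phase, the change from B3LYP-D3(BJ)/def2-SVP to M06-2X/6-31G(d)//B3LYP-D3(BJ)/def2-SVP raises the barrier, counted from the separated molecules, by 4.5 kcal/mol. The last two levels share one basis set and differ in functional. In electronic energy in the gas phase, the change from B3LYP-D3(BJ)/def2-SVP to ωB97M-V/def2-TZVP//B3LYP-D3(BJ)/def2-SVP raises the barrier, counted from the separated molecules, by 3.8 kcal/mol. In electronic energy in the gas phase, the change from B3LYP-D3(BJ)/def2-SVP to ωB97X-D/def2-TZVP//B3LYP-D3(BJ)/def2-SVP raises the barrier, counted from the separated molecules, by 6.6 kcal/mol.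

How high, then, is the barrier at each level, taken in the same sequence? The starting number for the step is a barrier of 8.5 kcal/mol in electronic energy above the separated molecules at B3LYP-D3(BJ)/def2-SVP in the gas phase. The first single point returns a barrier of 8.6 kcal/mol in electronic energy above the separated molecules at B3LYP-D3(BJ)/6-31G(d)//B3LYP-D3(BJ)/def2-SVP in the gas phase. Next in line stands a barrier of 12.8 kcal/mol in electronic energy above the separated molecules at M06-2X/6-311+G(d,p)//B3LYP-D3(BJ)/def2-SVP in the gas phase. After it comes a barrier of 12.9 kcal/mol in electronic energy above the separated molecules at M06-2X/6-31G(d)//B3LYP-D3(BJ)/def2-SVP in the gas phase. The step then shows a barrier of 12.3 kcal/mol in electronic energy above the separated molecules at ωB97M-V/def2-TZVP//B3LYP-D3(BJ)/def2-SVP in the gas phase. The sequence closes with a barrier of 15.0 kcal/mol in electronic energy above the separated molecules at ωB97X-D/def2-TZVP//B3LYP-D3(BJ)/def2-SVP in the gas phase.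

What separates the two sides of the step in energy at these levels? The first two levels of the sequence give a -83.4 kcal/mol reaction energy in electronic energy between the separate, relaxed molecules of the two sides at B3LYP-D3(BJ)/def2-SVP in the gas phase and a -85.1 kcal/mol reaction energy in electronic energy between the separate, relaxed molecules of the two sides at B3LYP-D3(BJ)/6-31G(d)//B3LYP-D3(BJ)/def2-SVP in the gas phase. The third and fourth levels give a -83.0 kcal/mol reaction energy in electronic energy between the separate, relaxed molecules of the two sides at M06-2X/6-311+G(d,p)//B3LYP-D3(BJ)/def2-SVP in the gas phase and a -86.3 kcal/mol reaction energy in electronic energy between the separate, relaxed molecules of the two sides at M06-2X/6-31G(d)//B3LYP-D3(BJ)/def2-SVP in the gas phase. The fifth and sixth levels give a -90.2 kcal/mol reaction energy in electronic energy between the separate, relaxed molecules of the two sides at ωB97M-V/def2-TZVP//B3LYP-D3(BJ)/def2-SVP in the gas phase and a -87.4 kcal/mol reaction energy in electronic energy between the separate, relaxed molecules of the two sides at ωB97X-D/def2-TZVP//B3LYP-D3(BJ)/def2-SVP in the gas phase.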